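For the step `FC(F)[C:4]#[N+:2][N-:3][C:9](C(F)(F)F)=[CH2:8]>>FC(F)[C:4]1=[N:2][N:3]=[C:9](C(F)(F)F)[CH2:8]1`, which bonds change, where does the transition state lie, and how high is the barrier?

C4-C8 is the one bond that has to form, and no bond breaks. Three drawn bonds change their type: C9-C8 drops to a single bond, N3-C9 rises to a double bond, and C4-N2 drops from a triple to a double bond. As drawn, from left to right, this step is a 1,5-electrocyclisation of an N-vinyl nitrile imine. The reactant is an open chain running C8, C9, N3, N2, C4, so the two ends of this chain are the atoms that join. The product `FC(F)[C:4]1=[N:2][N:3]=[C:9](C(F)(F)F)[CH2:8]1` holds a five-membered ring. C4 bears the difluoromethyl group, C9 bears the trifluoromethyl group, and C8 is a methylene end with two hydrogens. In the reactant as drawn, N2 carries the formal positive charge and N3 the formal negative charge; both are neutral in the product.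

The drawing leaves several questions open. How long is C4-C8 at the transition state, and how far has it come toward its product bond order? Have the bonds along the chain moved with it? Does charge shift between C4 and C8 as they meet?

In what follows, the charges are IAO charges and the bond orders are of Wiberg's kind, in the IAO basis, at B3LYP-D3(BJ)/def2-SVP. The calculation places C4-C8 at 2.38 Å at the transition state, and C4-C8 at 1.50 Å at the product end of the path. The new bond has a C4-C8 bond order of 0.33 at the transition state, and C4-C8 has covered 26% of the way to its product bond order. Along the chain, the optimised structure has a C9-C8 bond order of 1.55, an N3-C9 bond order of 1.31 and a C4-N2 bond order of 2.01. The two nitrogens are linked with an N3-N2 bond order of 1.38.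

Now the charges at the two ends. The carbon bearing the difluoromethyl group has a charge of -0.05 e on C4 at the reactant end of the path and a charge of 0.02 e on C4 at the transition state. The methylene end has a charge of -0.31 e on C8 at the reactant end of the path and a charge of -0.33 e on C8 at the transition state.

Where does this structure lie between reactant and product? The saddle point is early, and the path has a single stage.

How high is the climb to this saddle point, and where does the step end? Here the level is ωB97M-V/def2-TZVP//B3LYP-D3(BJ)/def2-SVP in the gas phase, energies are told in free energy (harmonic, 1 M) and a barrier is measured from the reactant at its lowest located minimum, save where something else is named. The step has a barrier of 14.7 kcal/mol at ωB97M-V/def2-TZVP//B3LYP-D3(BJ)/def2-SVP in the gas phase, in free energy (harmonic, 1 M), above the reactant at its lowest located minimum. It ends with a reaction energy of -50.4 kcal/mol at ωB97M-V/def2-TZVP//B3LYP-D3(BJ)/def2-SVP in the gas phase, in free energy (harmonic, 1 M), between the reactant and the product, each at its lowest located minimum.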